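The 4-bromophenyl member: `Brc1ccc([S@:2]([S:4][CH3:7])=[O:9])cc1>>[CH2:7]=[S:4].Brc1ccc([S:2][OH:9])cc1`. The cyano member: `N#C[S@:2]([S:4][CH3:7])=[O:9]>>[CH2:7]=[S:4].N#C[S:2][OH:9]`. The pair shown is made of two reactions of a single class: each time, from left to right as drawn, a syn elimination of a thiosulfinate over five centres, giving a thiocarbonyl compound and a sulfenic acid.

In both reactions a single molecule stands on the left-hand side: a thiosulfinate in which S2 carries O9 and is bonded to S4, and S4 carries the methyl carbon C7 with its hydrogen H7. Two molecules stand on each right-hand side. One is the same in both reactions, `[CH2:7]=[S:4]`, which holds C7 and S4. The other is a sulfenic acid, `[OH:9][S:2]c1ccc(Br)cc1` in the 4-bromophenyl member and `N#C[S:2][OH:9]` in the cyano member, which holds S2, O9 and H7. The right-hand sides have a new bond, H7-O9. H7-C7 breaks, and S4-S2 breaks. C7-S4 rises to a double bond. O9 is drawn on S2 by a double bond on the left-hand side and by a single bond on the right-hand side. The one changed group is the group on S2: a 4-bromophenyl group in the 4-bromophenyl member, a cyano group in the cyano member. On both sides it sits on S2, an atom whose bonds change, attached through a ring carbon or through the cyano carbon. The bromine stands further off, para to S2 on the ring. On the right-hand side the group belongs to the sulfenic acid, apart from C7 and S4.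

Two reaction energies within 1.0 kcal/mol of each other are too close to call; otherwise the more negative one is named as the lower; reactants and products keep the structures optimised at B3LYP-D3(BJ)/def2-SVP, at whichever level their energy is computed; for both members the reaction energy is taken between the separate, relaxed molecules of the two sides, right-hand side less left-hand side; the reaction energies compared are electronic ones, for the gas phase. The 4-bromophenyl member's reaction energy at B3LYP-D3(BJ)/def2-SVP amounts to 20.7 kcal/mol, the cyano member's to 10.8 kcal/mol; the two differ by 9.9 kcal/mol, with the cyano member the lower. At ωB97M-V/def2-TZVP, 26.1 kcal/mol is computed as the reaction energy of the 4-bromophenyl member, 17.5 kcal/mol as that of the cyano member: a difference of 8.6 kcal/mol, and the cyano member lies lower. The difference, the cyano member's reaction energy less the 4-bromophenyl member's, is what a formal exchange would cost or give: the cyano member's reaction forwards together with the 4-bromophenyl member's backwards. Between B3LYP-D3(BJ)/def2-SVP and ωB97M-V/def2-TZVP the shifts in reaction energy are +5.4 kcal/mol for the 4-bromophenyl member, +6.7 kcal/mol for the cyano member; the difference was -9.9 kcal/mol and becomes -8.6 kcal/mol: a change of 1.3 kcal/mol. For this class the count runs over 82 pairs, which draw on 64 reactions: this change of level shifts a reaction energy by 4.4 kcal/mol and the difference within a pair by 1.2 kcal/mol, median sizes; in eight pairs out of ten the difference changes by at most 1.9 kcal/mol; ranking is possible at B3LYP-D3(BJ)/def2-SVP for 65 pairs: at ωB97M-V/def2-TZVP the ranking comes out the same in 53, opposite in none, too close to call in 12; this pair was itself counted for the class. On a further pair from this class, the difference at ωB97M-V/def2-TZVP can be put equal to the one at B3LYP-D3(BJ)/def2-SVP, a rule that is off by 1.9 kcal/mol or less eight times out of ten; of the 65 ranked pairs the ranking survives in 53; a difference changes by 1.2 kcal/mol in the median, a reaction energy on its own shifts by 4.4 kcal/mol: at least twice as much; what is measured is the change of level, not the error of either level. This pair's own difference changes by 1.3 kcal/mol between the two settings, within the rule's 1.9 kcal/mol; the cyano member stays the lower member, at B3LYP-D3(BJ)/def2-SVP and at ωB97M-V/def2-TZVP.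

How often such an estimate holds was counted on some computed cases of the class; for further cases it may hold less often.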